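`COC(OC)[C-:7]([N+:8]#[C:2]C)[C:4](C)=[O:3]>>COC(OC)[c:7]1[n:8][c:2](C)[o:3][c:4]1C`

`C[C:2]#[N+:8][C-:7](C)[C:4](C)=[O:3]>>C[c:2]1[n:8][c:7](C)[c:4](C)[o:3]1`

The two reactions shown share their class: either one, taken from left to right as drawn, is a ring closure of a C-acyl nitrile ylide to an oxazole.

The single change between the two structures is the group on C7: a dimethoxymethyl group in the dimethoxymethyl member, a methyl group in the methyl member. On the left-hand side of each reaction stands an open chain: C2 is triply bonded to N8, N8 is joined to C7, and C7 is joined to the carbonyl carbon C4, which holds O3 by a double bond. N8 carries a formal positive charge and C7 a formal negative one. The right-hand side of each reaction is an oxazole, a neutral five-membered ring. Its ring runs from C2 through N8, C7 and C4 to O3 and back to C2. In both members the new bond is C2-O3, which closes the ring, and no bond is gone. C4-O3 drops to a single bond and C7-C4 rises to a double bond, while C2-N8, triple on the left-hand side, is double in the ring. The varied group thus sits directly on an atom whose bonds change: on the charged carbon on the left-hand side, and on the ring carbon between N8 and C4 on the right-hand side.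

Right-hand side less left-hand side, taken between the reactant and the product, each at its lowest located minimum: that is either member's reaction energy; two reaction energies within 1.0 kcal/mol of each other are too close to call; otherwise the more negative one is named as the lower; what is compared throughout is the electronic reaction energy at B3LYP-D3(BJ)/def2-SVP; the structures of reactants and products were optimised once, in the gas phase, and both media use them. The dimethoxymethyl member's reaction energy in the gas phase amounts to -40.9 kcal/mol, the methyl member's to -44.0 kcal/mol; the two differ by 3.1 kcal/mol, with the methyl member the lower. In a conductor-like polarizable continuum model of acetonitrile the reaction energy of the dimethoxymethyl member is -37.7 kcal/mol and that of the methyl member -41.6 kcal/mol; the difference comes to 3.9 kcal/mol, and the lower value belongs to the methyl member. On paper, the methyl member's reaction forwards and the dimethoxymethyl member's backwards add up to an exchange, whose energy is the methyl member's reaction energy less the dimethoxymethyl member's. From the gas phase to the conductor-like model of acetonitrile, +3.2 kcal/mol is the shift of the dimethoxymethyl member's reaction energy and +2.4 kcal/mol that of the methyl member's; with its sign, the difference is -3.1 kcal/mol before and -3.9 kcal/mol after the change, 0.8 kcal/mol apart. Within the class (40 counted pairs from 41 reactions), a pair's difference changes by a median of 0.6 kcal/mol, against 1.2 kcal/mol for a reaction energy alone, both as sizes; in eight pairs out of ten the change is 0.8 kcal/mol or less; a lower member is named in the gas phase in 29 pairs; in the conductor-like model of acetonitrile that member stays lower in 26, gives way in none, and the call is too close in 3; this pair was itself counted for the class. For one more pair from the class, take the difference in the conductor-like model of acetonitrile to be its value in the gas phase: within 0.8 kcal/mol of that value eight times out of ten; the ranking is kept in 26 of 29 ranked pairs; single reaction energies are shifted at least twice as much, 1.2 kcal/mol against 0.6 kcal/mol in the median; agreement between the two settings is counted; the accuracy of the continuum model is a separate matter. The rule, applied to this pair, misses by 0.8 kcal/mol, within the 0.8 kcal/mol allowed; and the methyl member keeps the lower reaction energy from the gas phase to the conductor-like model of acetonitrile.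

How often such an estimate holds was counted on some computed cases of the class; for further cases it may hold less often.

B3LYP-D3(BJ)/def2-SVP puts the gas-phase reaction energies too high: on the same geometries ωB97M-V/def2-TZVP gives -48.3 kcal/mol for the dimethoxymethyl member and -52.3 kcal/mol for the methyl member.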